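The groups at the reacting atoms can be read straight from the reaction as drawn, `COC(=O)c1ccc([CH2:1][C:4]Cl)cc1>>COC(=O)c1ccc(/[CH:1]=[CH:4]/Cl)cc1`. On the left-hand side, C4 carries a chlorine atom and is bonded to C1, and these two bonds are all that C4 has. It bears no hydrogen. C1 is a methylene carbon: it bears two hydrogens, one of them named H1, and it is joined to a six-membered benzene ring. That ring has a second substituent, a methyl ester group, para to C1, with the carbonyl carbon of the ester attached directly to the ring. The step drawn here, read from left to right, is a 1,2-shift of hydrogen in a singlet carbene.

The hydrogen in question is H1, and the two carbons between which it shifts are directly bonded neighbours. H1-C1 breaks and H1-C4 forms in the same step. The other hydrogen stays on C1 and the chlorine stays on C4. The benzene ring keeps its place on C1, and the ester group keeps its place on the ring, with the same connections on both sides of the arrow. The labels mark only C1 and C4. In the product, C1-C4 rises to a double bond. C4 now bears the former H1 and the chlorine, C1 bears one hydrogen and the ring, and the ring and the chlorine are drawn trans across the new double bond.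

On geometries from B3LYP-D3(BJ)/def2-SVP throughout: electronic energies in the gas phase, with barriers from the reactant at its lowest located minimum. At B3LYP-D3(BJ)/def2-SVP this step's barrier is 9.0 kcal/mol, at ωB97M-V/def2-TZVP 8.6 kcal/mol: a move by -0.4 kcal/mol. That move has a median of +0.8 kcal/mol in its class (117 steps computed alike) and runs from -0.7 kcal/mol to +2.2 kcal/mol in eight of ten: this step lies inside that span. The barrier at B3LYP-D3(BJ)/def2-SVP with the class's median added came within 1.5 kcal/mol of the barrier at ωB97M-V/def2-TZVP in eight of ten or more of these steps: allow for as much on a next step of the class. For this step the sum is 9.8 kcal/mol and the barrier at ωB97M-V/def2-TZVP 8.6 kcal/mol: 1.2 kcal/mol apart, within the allowance; with nothing added the two barriers lie 0.4 kcal/mol apart; this step is one of the 117 steps counted.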